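The bonds to make and break, named by their atom labels, can be read from this drawing: `C=[CH:9]C.[H]/N=[CH:2]/[NH2:7]>>[H]/N=[CH:2]/[C:9](=C)C.[NH3:7]`. What changes in this step is this: a carbon-carbon bond forms, a hydrogen-nitrogen bond forms, a carbon-hydrogen bond breaks and a carbon-nitrogen bond breaks; the class of this step holds steps that start from two molecules, taken from a public data set and computed anew, that share one pattern of such changes with it. In the steps of one class the same bonds change and the same ones share an atom; the members have at most 10 non-hydrogen atoms. C9-C2 forms and H9-N7 forms; C9-H9 breaks and N7-C2 breaks. Propene, `C=[CH:9]C`, supplies C9, its central carbon, which carries H9, a methyl group and a double bond to a terminal methylene carbon. Formamidine, `[H]/N=[CH:2]/[NH2:7]`, supplies C2 and N7. C2 carries one hydrogen of its own, a double bond to an imine nitrogen with a single hydrogen, and a single bond to N7. N7 is an amino nitrogen with two hydrogens. No atom in either molecule carries a formal charge. Each of the two reacting carbons has three neighbours as drawn, and one of those is a double-bond partner. At the saddle point the reacting atoms C9, H9, N7 and C2 form a ring of four atoms. The new C9-C2 bond links the two carbon skeletons: C9 now bears C2 where it bore H9, and C2 now bears C9 where it bore N7. This gives the imine `[H]/N=[CH:2]/[C:9](=C)C`. N7 now bears the former H9 as a third hydrogen, and it departs as ammonia, `N`. The geometries come from B3LYP-D3(BJ)/def2-SVP; the barriers, electronic energies in the gas phase, count from the separated molecules. The barrier of this step: 78.6 kcal/mol at M06-2X/def2-TZVP; 78.9 kcal/mol at ωB97M-V/def2-TZVP; the move, +0.3 kcal/mol. In its class, 130 steps computed alike, the same change comes to 0.0 kcal/mol in the median and to between -0.9 kcal/mol and +0.5 kcal/mol in eight of ten: this step lies inside that span. The class's median move is small, 0.0 kcal/mol, so it is the allowance that counts; take the barrier at M06-2X/def2-TZVP of a next step computed alike and add the median of its class; the barrier at ωB97M-V/def2-TZVP should lie within 0.9 kcal/mol of that: in the class itself that held for eight of ten or more of the steps. Left as it stands, this step's 78.6 kcal/mol at M06-2X/def2-TZVP lies 0.3 kcal/mol from its barrier at ωB97M-V/def2-TZVP; once the median is added the distance is 0.3 kcal/mol (the sum: 78.6 kcal/mol): within the allowance. This step is itself among the 130 steps counted.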